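Question: for the fragmentation `C=[C:7]([CH:2]=[CH2:3])[CH2:4][NH:6]C>>C[N:6]=[CH2:4].C=[C:7]=[CH:2][CH3:3]`, how high is the barrier, and how much does the number move when the level of theory is changed on fixed geometries?

Answer. Start from what the drawn structure of `C=[C:7]([CH:2]=[CH2:3])[CH2:4][NH:6]C` shows. C7 is the inner carbon of a branched diene: it carries a terminal methylene group, the vinyl group made of C2 and C3, and the methylene carbon C4. C4 is bonded to the amine nitrogen N6, which bears a methyl group and the hydrogen H6. C3 is the open end of the vinyl group.

The products are the imine `C[N:6]=[CH2:4]` and the allene `C=[C:7]=[CH:2][CH3:3]`. Reading one side against the other gives the bonds that must change. N6-H6 breaks and C3-H6 forms, so the hydrogen passes from nitrogen to the vinyl terminus. C4-C7 breaks, which cuts the molecule in two. C4-N6 rises to a double bond, C2-C7 rises to a double bond, and C3-C2 drops to a single bond. The atoms C3, C2, C7, C4, N6 and H6 are the ones involved, and at the saddle point these reacting atoms form a ring of six atoms.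

The saddle point and the minima on both sides of it were optimised at B3LYP-D3(BJ)/def2-SVP in the gas phase; every other level is a single point on those geometries. What remains open? How high is the climb at the level of the geometries? What do the other functionals and the other basis set give for it? What does the dispersion term contribute? How does the energy of the product side stand against that of the reactant side?

As a convention, energies are given in electronic energy at B3LYP-D3(BJ)/def2-SVP in the gas phase, unless something else is named, and a barrier is counted from the minimum at the reactant end of the path. For the barrier, on the geometries optimised at B3LYP-D3(BJ)/def2-SVP, the saddle point's and those of the minima on both sides, the barrier in electronic energy above the minimum at the reactant end of the path in the gas phase comes to 58.0 kcal/mol at B3LYP/def2-SVP, 61.9 kcal/mol at M06-2X/def2-TZVP, 62.9 kcal/mol at ωB97M-V/def2-TZVP and 57.4 kcal/mol at B3LYP-D3(BJ)/def2-SVP.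

Now the energy between the two ends of the path. At the level of the geometries the calculation gives a reaction energy of 29.2 kcal/mol in electronic energy between the minima at the two ends of the path at B3LYP-D3(BJ)/def2-SVP in the gas phase. With the dispersion term left out it gives a reaction energy of 26.9 kcal/mol in electronic energy between the minima at the two ends of the path at B3LYP/def2-SVP//B3LYP-D3(BJ)/def2-SVP in the gas phase. The next functional gives a reaction energy of 28.9 kcal/mol in electronic energy between the minima at the two ends of the path at M06-2X/def2-TZVP//B3LYP-D3(BJ)/def2-SVP in the gas phase. The remaining one gives a reaction energy of 28.6 kcal/mol in electronic energy between the minima at the two ends of the path at ωB97M-V/def2-TZVP//B3LYP-D3(BJ)/def2-SVP in the gas phase.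

Finally the shifts of the barrier against the level of the geometries, in the same order. For the dispersion term, at B3LYP-D3(BJ)/def2-SVP, in electronic energy, the D3(BJ) dispersion term moves the barrier, counted from the minimum at the reactant end of the path, by 0.6 kcal/mol, which counts as about the same. The calculation finds that going from B3LYP-D3(BJ)/def2-SVP to M06-2X/def2-TZVP//B3LYP-D3(BJ)/def2-SVP, in electronic energy in the gas phase, raises the barrier, counted from the minimum at the reactant end of the path, by 4.5 kcal/mol. It also finds that going from B3LYP-D3(BJ)/def2-SVP to ωB97M-V/def2-TZVP//B3LYP-D3(BJ)/def2-SVP, in electronic energy in the gas phase, raises the barrier, counted from the minimum at the reactant end of the path, by 5.5 kcal/mol.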